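`O=[N+]([O-])c1cccc(-c2cc[c:5](-[c:2]3[n:9][o:6][c:7](=O)[o:4]3)s2)c1`

Let me read the drawing. C5 is a carbon of a thiophene ring, bonded to the ring sulfur and to C2. The bond C5-C2 joins the thiophene to a second ring. That second ring has five atoms: C2, N9, O6, C7 and O4. N9 is double-bonded to C2 and singly bonded to O6. C7 stands between O6 and O4, and it carries a carbonyl oxygen outside the ring. O4 links C7 back to C2. The other carbon next to sulfur bears a phenyl ring with a nitro group, and no atom of that part has a label.

Here is the step as drawn: `O=[N+]([O-])c1cccc(-c2cc[c:5](-[c:2]3[n:9][o:6][c:7](=O)[o:4]3)s2)c1>>O=[C:7]=[O:6].O=[N+]([O-])c1cccc(-c2cc[c:5]([N:9]=[C:2]=[O:4])s2)c1`. The step drawn here, read from left to right, is a loss of carbon dioxide from a dioxazolone to an isocyanate (the Lossen type).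

Now I count what has to change. C5-N9 forms. C5-C2 breaks. N9-O6 breaks. C7-O4 breaks. That makes one new bond and three lost ones. C2-O4 rises to a double bond. O6-C7 rises to a double bond. So C5 swaps one neighbour, C2 for N9. Carbon dioxide takes O6, C7 and the carbonyl oxygen. The isocyanate keeps N9, C2 and O4. The thiophene ring and the nitrophenyl group carry over unchanged as drawn.

I need energies now, so I fix the terms. The setting, unless another is named: electronic energy, B3LYP-D3(BJ)/def2-SVP, the gas phase, with a barrier measured from the minimum at the reactant end of the path. Charges are IAO charges and bond orders are Wiberg bond orders in the IAO basis.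

I start along the path with my eyes on C5 and N9, and on the ring bonds at O6 and C7. The point at 2% of the stretch of the path in which the bonds change has an electronic energy at B3LYP-D3(BJ)/def2-SVP in the gas phase of 11.7 kcal/mol above the minimum at the reactant end of the path, with 2.36 Å for C5-N9 (bond order 0.02), 1.48 Å for C5-C2 (1.03), 1.47 Å for N9-O6 (0.94), 1.53 Å for C7-O4 (0.82).

Where does the transition state lie? The transition state lies at 33% of the stretch of the path in which the bonds change. How high is that saddle point? The calculation finds a 40.1 kcal/mol barrier at B3LYP-D3(BJ)/def2-SVP in the gas phase, in electronic energy, above the minimum at the reactant end of the path. A second figure for the same climb is a 43.4 kcal/mol barrier at ωB97M-V/def2-TZVP//B3LYP-D3(BJ)/def2-SVP in the gas phase, in electronic energy, above the minimum at the reactant end of the path.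

How far have the bonds come at that saddle point? Judged by how far the bond changes have come at the transition state, 44% on average (under 40% early, over 60% late), the transition state is central; the per cent of the stretch says where it lies on the way, which is another measure. Which bonds have moved further there? At the transition state, N9-O6 is further along than C5-N9, and C7-O4 is further along than C5-C2 at the transition state. What about the two bonds at C5? C5-C2 and C5-N9 are about equally far along at the transition state.

Do the bonds change together or one after the other? Along the path C7-O4 changes before C5-N9, and along the path C5-C2 lags behind N9-O6. The path has a single stage.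

I turn to C5 again, the atom with the swapped neighbour. C5-N9 and C5-C2 are the bonds I read now. The point at 75% of the stretch of the path in which the bonds change has an electronic energy at B3LYP-D3(BJ)/def2-SVP in the gas phase of 7.7 kcal/mol above the minimum at the reactant end of the path, with 1.52 Å for C5-N9 (bond order 0.83), 1.72 Å for C5-C2 (0.37), 2.57 Å for N9-O6 (0.00), 2.48 Å for C7-O4 (0.02). From the point at 75% of that stretch the energy has 52.4 kcal/mol yet to fall to the minimum at the product end of the path. The step has a reaction energy of -44.7 kcal/mol at B3LYP-D3(BJ)/def2-SVP in the gas phase, in electronic energy, between the minima at the two ends of the path.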